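`C[n:3]1cc[c:7](N)[cH:2][c:1]1=[O:8]`

Four atoms make up the ring in which the bonds change at the saddle point: N3, C1, C2 and C7. The starting structure is `C[n:3]1cc[c:7](N)[cH:2][c:1]1=[O:8]`, a six-membered ring in which N3 carries a methyl group and is bonded to the carbonyl carbon C1. C1 is joined to C2, and C2 to C7, the carbon that bears the amino group.

What has to happen to reach `C[N:3]1C=C[C:7]1(N)[CH:2]=[C:1]=[O:8]`? N3-C1 breaks, and N3-C7 forms. N3 thus moves from one end of the chain C1, C2, C7 to the other. C7 is now bonded to N3, to the amino group, to C2 and to a ring carbon, so a four-membered ring stands in the product. C1 stays outside that ring, held by C2 on one side and O8 on the other, both drawn as double bonds.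

How high is the climb over this saddle point? An energy needs a convention, and here energies are given in electronic energy at B3LYP-D3(BJ)/def2-SVP in the gas phase, unless something else is named, and a barrier is counted from the minimum at the reactant end of the path. The saddle point and the minima on both sides were optimised at B3LYP-D3(BJ)/def2-SVP, and there the calculation gives a barrier of 89.3 kcal/mol in electronic energy above the minimum at the reactant end of the path at B3LYP-D3(BJ)/def2-SVP in the gas phase.

Where does the path end? For the product side the calculation gives a reaction energy of 78.6 kcal/mol in electronic energy between the minima at the two ends of the path at B3LYP-D3(BJ)/def2-SVP in the gas phase.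

How much does the number move when another functional and another basis set are put on the same set of geometries? The next level gives a barrier of 89.4 kcal/mol in electronic energy above the minimum at the reactant end of the path at M06-2X/def2-TZVP//B3LYP-D3(BJ)/def2-SVP in the gas phase. Held against the geometry's own level, going from B3LYP-D3(BJ)/def2-SVP to M06-2X/def2-TZVP//B3LYP-D3(BJ)/def2-SVP, in electronic energy in the gas phase, moves the barrier, counted from the minimum at the reactant end of the path, by 0.1 kcal/mol, which counts as about the same. The two ends of the path are then separated by a reaction energy of 74.5 kcal/mol in electronic energy between the minima at the two ends of the path at M06-2X/def2-TZVP//B3LYP-D3(BJ)/def2-SVP in the gas phase.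

What does the third level say of the same step? Its single points give a barrier of 86.0 kcal/mol in electronic energy above the minimum at the reactant end of the path at ωB97M-V/def2-TZVP//B3LYP-D3(BJ)/def2-SVP in the gas phase. For the two minima they give a reaction energy of 72.2 kcal/mol in electronic energy between the minima at the two ends of the path at ωB97M-V/def2-TZVP//B3LYP-D3(BJ)/def2-SVP in the gas phase. As for the shift, going from B3LYP-D3(BJ)/def2-SVP to ωB97M-V/def2-TZVP//B3LYP-D3(BJ)/def2-SVP, in electronic energy in the gas phase, lowers the barrier, counted from the minimum at the reactant end of the path, by 3.3 kcal/mol.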